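Here is my step. `COc1ccc(COc2ccc3c(c2)OC[C:7]3=[O:1])cc1.[IrH+:3]1<-2<-3<-4<-5(<-[NH:6](C)CC[O:4]1)<-[c-]1([c]2(C)[c]5(C)[c]3(C)[c]41C)C>>COc1ccc(COc2ccc3c(c2)OC[C@H:7]3[OH:1])cc1.[Ir+:3]<-1<-2<-3<-45([O:4]CC[N:6]5C)<-[c]5([c]4([c-]3(C)[c]1(C)[c]25C)C)C`. I start at the methoxy group. It sits on a benzene ring. A methylene and an ether oxygen lead from that ring to a second benzene ring. That ring is fused to a five-membered ring holding an oxygen, a methylene and C7. C7 carries O1, the ketone oxygen. Now I cross to the partner. N6 carries a methyl group and H6. Two methylene groups join N6 to O4. N6 and O4 both sit on Ir3, and H3 sits on Ir3 as well. In the starting complex Ir3 bears pentamethylcyclopentadienyl and an amino alkoxide. Arrows in the drawing mark ligand atoms that lend electrons to the metal, and arrows from neighbouring carbons stand for one side-on hold. The charges drawn on the metal and on its ring cancel, and the complex is neutral. The step is a transfer of two hydrogens, one from iridium and one from nitrogen, to a carbonyl group. In the drawing C7-H3 and O1-H6 form while Ir3-H3 and N6-H6 break. The origin of both geometries and energies is OrbMol v2 (a neural network potential). The two molecules make up one complex at the start and at the end.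

The forecaster had the structures, the type of step, the method and a remark on the start, and no number. The forecaster pictured the hydride on iridium passing to C7 through an outer-sphere, six-membered arrangement while H6 moved from nitrogen to O1, with the ketone staying off the metal. It reasoned that the ring and the alkoxide arm both pushed density onto iridium and made the hydride strongly nucleophilic, and it took a hydrogen bond from H6 to O1 to be in place already in the starting minimum. Against that, it judged the ketone less electrophilic than a simple one, conjugated as it was with an aryl ring bearing donating oxygen groups, and it let the lost conjugation partly offset the slight easing of ring strain at a tetrahedral carbon. It settled on a modest barrier, with hydride transfer running ahead of proton transfer at an asynchronous saddle point. It held that metal-hydrogen bonds lengthen little, and it had Ir3-H3 stretch only slightly. For the end, it weighed the amido nitrogen donating into the unsaturated metal and the new alcohol's hydrogen bonding against the lost conjugation and hydride bond, and it called the step roughly thermoneutral, slightly uphill.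

Now I turn to what the calculation found. The hydride still bridges metal and carbon at the saddle point, nearer to carbon, while the proton is on the move. First the hydride. Ir3-H3 moves from 1.60 Å before the step to 1.92 Å at the saddle, and the guess for Ir3-H3 in the transition state, 1.74 Å, proved 0.18 Å too short. C7-H3 is 1.20 Å at the transition state and 1.09 Å after the step, and for C7-H3 at the transition state the guess came to 1.55 Å, 0.35 Å too long. Then the proton. N6-H6 passes from 1.02 Å before the step to 1.18 Å at the saddle point. O1-H6 is 0.98 Å after the step. No length is given for O1-H6 in the transition state, where the method is less sure. The carbonyl comes next. O1-C7 comes to 1.33 Å at the transition state, against 1.22 Å before the step and 1.41 Å after the step. I check the angles. At the transition state the angle Ir3-H3-C7 comes to 155°, and the angle N6-H6-O1 is 171° in the transition structure. I check the chelate too. At the transition state Ir3-N6 reads 2.10 Å; it is 2.16 Å before the step and 1.97 Å after the step. At the saddle point Ir3-O4 measures 2.01 Å; it is 2.06 Å before the step and 1.97 Å after the step.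

Now the energies. OrbMol v2 imitates ωB97M-V/def2-TZVPD; a small network taught at that level on like steps corrected its electronic energies. Zero-point energy is not part of the electronic energies, while a hydrogen moves in this step. The scale is gas-phase electronic energy, from the first minimum. I read a barrier of 20.3 kcal/mol. The barrier starts from a single conformer and arrangement of the partners, and a lower one is not ruled out. The end lies 8.1 kcal/mol above the start. I also note 12.2 kcal/mol for the reverse step. The guess for the barrier, 10.0 kcal/mol, came out 10.3 kcal/mol too low. For the end minus the start the guess came to 2.0 kcal/mol, 6.1 kcal/mol too low. The remaining steps of the cycle were not calculated.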